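`O=[C:6]1[O:9][C@@H:8]2[CH:10]=[CH:2][C@@:1]1(Cl)[C:3](Br)=[CH:5]2>>O=[C:6]=[O:9].Cl[c:1]1[cH:2][cH:10][cH:8][cH:5][c:3]1Br`

`O=[C:6]1[O:9][C@H:8]2[CH:10]=[CH:2][C@:1]1(C(F)(F)F)[C:3](Br)=[CH:5]2>>O=[C:6]=[O:9].FC(F)(F)[c:1]1[cH:2][cH:10][cH:8][cH:5][c:3]1Br`

One class holds both reactions shown: taken from left to right as drawn, either one is a retro-Diels-Alder loss of carbon dioxide from the bicyclic adduct of a 2-pyrone and an alkyne.

In both the chloro member and the trifluoromethyl member, the left-hand side is one bicyclic lactone and the right-hand side is two molecules: carbon dioxide and a bromobenzene carrying one further group. On the left, bridgeheads C1 and C8 are linked by three bridges: C6 and O9 in the lactone, C2 and C10 in one alkene, C3 and C5 in the other, with bromine on C3. Two bonds break, C1-C6 and C8-O9. On the right, C6 and O9 belong to carbon dioxide, where O9-C6 rises to a double bond. The six carbons C1, C2, C10, C8, C5 and C3 form the benzene ring. No atom pair unbonded on the left is bonded on the right. C1-C2, C1-C3, C10-C8 and C8-C5, single on the left, are benzene ring bonds on the right, as are C2-C10 and C3-C5, double on the left. The one changed group is on C1: chlorine in the chloro member, and in the trifluoromethyl member a trifluoromethyl group bonded through its carbon. On the left-hand side, C1 is an atom whose bond breaks. On the right-hand side, the group sits on ring carbon C1, next to bromine-bearing C3.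

What is compared throughout is the electronic reaction energy in the gas phase; at neither level is a structure relaxed again: reactants and products stand as optimised at B3LYP-D3(BJ)/def2-SVP; lower means more negative or less positive, and a lower member is named only where the two differ by more than 1.0 kcal/mol; both reaction energies are defined alike: the difference between the separate, relaxed molecules of the two sides, with the left-hand side subtracted.

At B3LYP-D3(BJ)/def2-SVP the reaction energy of the chloro member is -53.3 kcal/mol and that of the trifluoromethyl member -51.0 kcal/mol; the difference comes to 2.3 kcal/mol, and the lower value belongs to the chloro member.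

For the reaction energy at B3LYP-D3(BJ)/def2-TZVP the calculation returns -59.0 kcal/mol for the chloro member and -57.7 kcal/mol for the trifluoromethyl member: the chloro member is lower in reaction energy by 1.3 kcal/mol.

The difference, the trifluoromethyl member's reaction energy less the chloro member's, is itself a reaction energy: that of a formal exchange, the trifluoromethyl member's reaction run forwards and the chloro member's run backwards.

As the level changes, the chloro member's reaction energy shifts by -5.7 kcal/mol, the trifluoromethyl member's by -6.7 kcal/mol; the difference reads +2.3 kcal/mol at B3LYP-D3(BJ)/def2-SVP and +1.3 kcal/mol at B3LYP-D3(BJ)/def2-TZVP and so changes by 1.0 kcal/mol.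

The count for this class covers 329 pairs built from 247 reactions: a pair's difference changes by a median of 0.3 kcal/mol, against 5.4 kcal/mol for a reaction energy alone, both as sizes; in eight pairs out of ten the change is 0.5 kcal/mol or less; 250 pairs can be ranked at B3LYP-D3(BJ)/def2-SVP, and at B3LYP-D3(BJ)/def2-TZVP the ranking is unchanged in 231, reversed in none and lost, as too close, in 19; the pairs counted for the class include this pair.

If a pair is a new one of this class, the difference at B3LYP-D3(BJ)/def2-TZVP can be put equal to the one at B3LYP-D3(BJ)/def2-SVP, a rule that is off by 0.5 kcal/mol or less eight times out of ten; in 231 of the 250 ranked pairs the lower member stays the same; single reaction energies are shifted at least twice as much, 5.4 kcal/mol against 0.3 kcal/mol in the median; the counts compare one setting with the other and give no verdict on either level.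

Carried over unchanged, this pair's difference would be off by 1.0 kcal/mol, outside the 0.5 kcal/mol allowed; at B3LYP-D3(BJ)/def2-SVP as at B3LYP-D3(BJ)/def2-TZVP, the lower reaction energy belongs to the chloro member.

How often such an estimate holds was counted on some computed cases of the class; for further cases it may hold less often.

On the same geometries the more reliable ωB97M-V/def2-TZVP gives reaction energies of -49.5 kcal/mol for the chloro member and -47.7 kcal/mol for the trifluoromethyl member.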